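Note to self, start with the drawing: `COc1cccc([C:9]2=[C:2](C(F)(F)F)[CH2:3][N:5]=[N:7][CH2:6]2)c1>>COc1cccc([C:9]([C:2](C(F)(F)F)=[CH2:3])=[CH2:6])c1.[N:5]#[N:7]`. The left side is a six-membered ring. C9 carries the methoxy-substituted phenyl ring, C2 carries the trifluoromethyl group, and these two carbons share the ring double bond. C3 is a methylene carbon between C2 and N5. C6 is a methylene carbon between C9 and N7. N5 and N7 share a double bond.

Now compare the two sides. C3-N5 and C6-N7 break. C2-C9 drops to a single bond, C3-C2 and C9-C6 each rise to a double bond, and N7-N5 rises to a triple bond. As drawn, from left to right, this step is a retro-Diels-Alder loss of dinitrogen from a 3,6-dihydropyridazine to a diene.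

How high should the climb be? The forecaster pictured six electrons moving in a cyclic array in a single thermally allowed step. It assumed that C9 and C2 carry no developing charge. It expected the aryl and trifluoromethyl groups to have a small effect on the barrier. The forecaster reasoned that the strong nitrogen-nitrogen triple bond should be largely formed at the transition state, and that this should ease the climb. For the overall energy, the forecaster reasoned that two carbon-nitrogen single bonds should be traded for the triple bond and two new carbon-carbon pi bonds in a conjugated diene. It expected a negative reaction energy from that exchange.

Time for numbers. The level is ωB97M-V/def2-TZVP//B3LYP-D3(BJ)/def2-SVP in the gas phase and the energies are given in electronic energy, unless something else is named; a barrier is counted from the reactant at its lowest located minimum.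

For the saddle point, the calculation finds a barrier of 13.4 kcal/mol in electronic energy above the reactant at its lowest located minimum at ωB97M-V/def2-TZVP//B3LYP-D3(BJ)/def2-SVP in the gas phase. The blind forecast of 32.0 kcal/mol for the barrier in electronic energy above the reactant at its lowest located minimum at ωB97M-V/def2-TZVP//B3LYP-D3(BJ)/def2-SVP in the gas phase was 18.6 kcal/mol too high.

Now up the ladder of energy kinds. The next rung holds a barrier of 11.4 kcal/mol in electronic energy with zero-point energy above the reactant at its lowest located minimum at ωB97M-V/def2-TZVP//B3LYP-D3(BJ)/def2-SVP in the gas phase. One rung on stands a barrier of 11.6 kcal/mol in enthalpy above the reactant at its lowest located minimum at ωB97M-V/def2-TZVP//B3LYP-D3(BJ)/def2-SVP in the gas phase. Then comes a barrier of 11.3 kcal/mol in free energy (harmonic, 1 atm) above the reactant at its lowest located minimum at ωB97M-V/def2-TZVP//B3LYP-D3(BJ)/def2-SVP in the gas phase. Switching the standard state gives a barrier of 11.3 kcal/mol in free energy (harmonic, 1 M) above the reactant at its lowest located minimum at ωB97M-V/def2-TZVP//B3LYP-D3(BJ)/def2-SVP in the gas phase.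

The treatment of low modes after Grimme places each vibration's entropy between that of a harmonic oscillator and that of a free rotor, closer to the rotor the softer the vibration, and it keeps zero-point energy and enthalpy harmonic.

With that treatment, the step has a barrier of 11.3 kcal/mol in free energy (low modes after Grimme, 1 atm) above the reactant at its lowest located minimum at ωB97M-V/def2-TZVP//B3LYP-D3(BJ)/def2-SVP in the gas phase. The final rung shows a barrier of 11.3 kcal/mol in free energy (low modes after Grimme, 1 M) above the reactant at its lowest located minimum at ωB97M-V/def2-TZVP//B3LYP-D3(BJ)/def2-SVP in the gas phase.

Last question: where does the step lead? The path ends with a reaction energy in electronic energy between the minima at the two ends of the path at ωB97M-V/def2-TZVP//B3LYP-D3(BJ)/def2-SVP in the gas phase that comes to -36.4 kcal/mol. The geometry level gives a reaction energy in electronic energy between the minima at the two ends of the path at B3LYP-D3(BJ)/def2-SVP in the gas phase that comes to -30.7 kcal/mol. The separated products show a reaction energy in electronic energy between the separate, relaxed molecules of the two sides at ωB97M-V/def2-TZVP//B3LYP-D3(BJ)/def2-SVP in the gas phase that comes to -35.5 kcal/mol. The blind forecast of -38.0 kcal/mol for the reaction energy in electronic energy between the separate, relaxed molecules of the two sides at ωB97M-V/def2-TZVP//B3LYP-D3(BJ)/def2-SVP in the gas phase was 2.5 kcal/mol too low.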